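`FC(F)[C:5]#[N+:1][S-:7].FC(F)(F)/[N:9]=[CH:4]/c1ccccc1`

Which bonds have to be made, and which have to be broken, among C5, N1, S7, N9 and C4? Take the step as you see it drawn: `FC(F)[C:5]#[N+:1][S-:7].FC(F)(F)/[N:9]=[CH:4]/c1ccccc1>>FC(F)[C:5]1=[N:1][S:7][N:9](C(F)(F)F)[C@@H:4]1c1ccccc1`. The step drawn here, read from left to right, is a 1,3-dipolar cycloaddition of a nitrile sulfide to an imine. This way round is one of two ways in which these two partners could add; calculation alone does not settle which way such partners take in an experiment.

Start with the left side, and look at the nitrile sulfide. Its reacting part is a chain of three atoms, C5, N1 and S7. C5 is joined to N1 by a triple bond, N1 carries a formal positive charge, and S7, at the end of the chain, carries a formal negative charge. What sits on C5? A difluoromethyl group. The imine is the other partner, with a double bond between C4 and N9. C4 bears one hydrogen and a phenyl ring, and N9 bears a trifluoromethyl group.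

Now you turn to the right side. It is one molecule with no formal charges, and it contains a five-membered ring. Read round that ring and you meet C5, N1, S7, N9 and C4, and then C5 again.

What is new? Two bonds form: C5-C4 joins the two carbons, and S7-N9 joins the sulfur to the imine nitrogen. And what is gone? No bond is lost entirely: C5-N1, triple on the left, is a double bond in the ring, and C4-N9 drops to a single bond. C4 now holds four different substituents, namely hydrogen, the phenyl ring, N9 and C5, and it is drawn as a stereocentre with one configuration.

The comparison is of electronic energies in the gas phase; only the level of the energy changes: the geometries are those of B3LYP-D3(BJ)/def2-SVP; by reaction energy is meant the difference between the separate, relaxed molecules of the two sides. This step's reaction energy reads -30.9 kcal/mol at B3LYP-D3(BJ)/def2-SVP and -27.0 kcal/mol at B3LYP-D3(BJ)/def2-TZVP, a shift of +3.9 kcal/mol. Within the class, over 69 counted steps, the shift has a median of +5.1 kcal/mol, eight of ten from +3.6 kcal/mol to +6.6 kcal/mol; not among those counted, this step lies inside that span. For a further step of this class, the class's rule gives its reaction energy at B3LYP-D3(BJ)/def2-TZVP as the one at B3LYP-D3(BJ)/def2-SVP plus 5.1 kcal/mol; the margin is 1.5 kcal/mol, as far as that span reaches from the median; it is the shift's spread that the margin measures: how near either level comes to the true value is another matter. Applied to this step, the rule turns -30.9 kcal/mol into -25.8 kcal/mol (plus 5.1 kcal/mol), against -27.0 kcal/mol at B3LYP-D3(BJ)/def2-TZVP; the difference, 1.2 kcal/mol, is inside the margin. With the geometries unchanged, a better level, ωB97M-V/def2-TZVP, gives this step a reaction energy of -40.6 kcal/mol.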